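What sits at the reacting atoms can be read off the drawing: `COC(=O)C[N+:2](=[CH2:5])[O-:9].FC(F)(F)[C:6]#[CH:1]>>COC(=O)C[N:2]1[CH2:5][CH:1]=[C:6](C(F)(F)F)[O:9]1`.

The step drawn here, read from left to right, is a 1,3-dipolar cycloaddition of a nitrone to an alkyne.

Which groups does the nitrone bring? C5 is a methylene end, with two hydrogens, doubly bonded to N2. N2 carries a formal positive charge and O9 a formal negative charge, and the third substituent on N2 is a methylene group that links it to a methyl ester group.

Which groups does the alkyne bring? C6 bears the trifluoromethyl group, and C1, the other end of the triple bond, bears one hydrogen.

What is the product? It is one neutral molecule with a five-membered ring of one nitrogen, one oxygen and three carbons.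

Which bonds are new? Two bonds form. C5-C1 forms between the methylene end and the alkyne carbon that bears the hydrogen. O9-C6 forms between the oxygen and the alkyne carbon that bears the trifluoromethyl group.

What is gone? Nothing is severed as drawn. C5-N2 drops to a single bond, and C1-C6, triple on the left, is a double bond on the right. The formal charges on N2 and O9 are gone.

A reaction energy is the difference between the separate, relaxed molecules of the two sides; electronic energies in the gas phase are used throughout; one set of geometries, optimised at B3LYP-D3(BJ)/def2-SVP, serves both levels.

For this step the calculation gives a reaction energy of -50.9 kcal/mol at B3LYP/def2-SVP and of -58.5 kcal/mol at B3LYP-D3(BJ)/def2-SVP; the shift is -7.6 kcal/mol.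

Within the class, over 416 counted steps, the shift has a median of -6.9 kcal/mol, eight of ten from -8.7 kcal/mol to -5.4 kcal/mol; this step is among those counted and lies inside that span.

On a further step of the class, the estimate of the reaction energy at B3LYP-D3(BJ)/def2-SVP is the value at B3LYP/def2-SVP less 6.9 kcal/mol; the margin is 1.8 kcal/mol (how far the span above reaches from its median); it is the shift's spread that the margin measures: how near either level comes to the true value is another matter.

On this step: -50.9 kcal/mol less 6.9 kcal/mol gives -57.8 kcal/mol, against -58.5 kcal/mol at B3LYP-D3(BJ)/def2-SVP; the difference, 0.7 kcal/mol, is inside the margin.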